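`C/[N:5]=[N+:3](\C)[N-:1]c1ccccc1Cl.Br[C:4]#[CH:7]>>C[N:5]1[N:3](C)[N:1](c2ccccc2Cl)[C:4](Br)=[CH:7]1`

`C/[N:5]=[N+:3](\C)[N-:1]c1ccccc1.Br[C:4]#[CH:7]>>C[N:5]1[N:3](C)[N:1](c2ccccc2)[C:4](Br)=[CH:7]1`

The two reactions shown share their class: either one, taken from left to right as drawn, is a 1,3-dipolar cycloaddition of an azimine to an alkyne.

The 2-chlorophenyl member and the phenyl member have the same alkyne on the left-hand side, with bromine on C4, hydrogen on C7 and a triple bond between these two carbons. Each also has the same chain of three nitrogens in its azimine. N5 carries a methyl group and is drawn doubly bonded to N3; N3 carries a second methyl group and a formal positive charge; N1 carries a formal negative charge and an aromatic ring. The right-hand side of each reaction is one molecule, a five-membered ring of N5, N3, N1, C4 and C7 with no formal charges. This ring has two bonds that the left-hand side lacks, N5-C7 and N1-C4. No pair of atoms bonded on the left-hand side is unbonded on the right-hand side, but N5-N3 drops to a single bond and C7-C4 drops to a double bond.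

The one group that differs stands on N1: a 2-chlorophenyl group in the 2-chlorophenyl member, a phenyl group in the phenyl member. N1 is itself an atom that gains a bond, so the group stands directly on such an atom on both sides. On the right-hand side, N1 is the ring atom bonded to C4, the carbon that carries bromine. The chlorine stands on the carbon adjacent to the one bonded to N1, three bonds away from N1.

The same structures, those optimised at B3LYP-D3(BJ)/def2-SVP, are used at both levels; for both members the reaction energy is taken between the separate, relaxed molecules of the two sides, right-hand side less left-hand side; gas phase and electronic energy are common to the four reaction energies; lower means further towards the negative; at 1.0 kcal/mol or less apart, two reaction energies are too close to call.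

At B3LYP/def2-SVP, -47.8 kcal/mol is computed as the reaction energy of the 2-chlorophenyl member, -50.2 kcal/mol as that of the phenyl member: a difference of 2.4 kcal/mol, and the phenyl member lies lower.

Taken at B3LYP-D3(BJ)/def2-SVP, the reaction energy is -57.6 kcal/mol in the 2-chlorophenyl member's case and -59.2 kcal/mol in the phenyl member's; the two differ by 1.6 kcal/mol, with the phenyl member the lower.

The difference, the phenyl member's reaction energy less the 2-chlorophenyl member's, is itself a reaction energy: that of a formal exchange, the phenyl member's reaction run forwards and the 2-chlorophenyl member's run backwards.

From B3LYP/def2-SVP to B3LYP-D3(BJ)/def2-SVP, -9.8 kcal/mol is the shift of the 2-chlorophenyl member's reaction energy and -9.0 kcal/mol that of the phenyl member's; the difference between the two changes by 0.8 kcal/mol, from -2.4 kcal/mol to -1.6 kcal/mol.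

Within the class (570 counted pairs from 377 reactions), a pair's difference changes by a median of 0.4 kcal/mol, against 8.0 kcal/mol for a reaction energy alone, both as sizes; in eight pairs out of ten the change is 0.9 kcal/mol or less; 460 pairs can be ranked at B3LYP/def2-SVP, and at B3LYP-D3(BJ)/def2-SVP the ranking is unchanged in 424, reversed in none and lost, as too close, in 36; this pair was itself counted.

Looking ahead to the next pair of this class, the difference at B3LYP/def2-SVP serves as the estimate at B3LYP-D3(BJ)/def2-SVP, to within 0.9 kcal/mol eight times out of ten; the ranking is kept in 424 of 460 ranked pairs; single reaction energies are shifted at least twice as much, 8.0 kcal/mol against 0.4 kcal/mol in the median; whether either level is right in itself, these counts do not say.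

Held against that rule, this pair's difference changes by 0.8 kcal/mol, within the rule's 0.9 kcal/mol; the phenyl member stays the lower member, at B3LYP/def2-SVP and at B3LYP-D3(BJ)/def2-SVP.

How often such an estimate holds was counted on some computed cases of the class; for further cases it may hold less often.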